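`C[S:1][O:9][C:3]1([C:8]#[C:2]C#N)CCCC1`

Two bonds have to be dealt with, C2-S1 to be made and C3-O9 to be broken, in this reaction: `C[S:1][O:9][C:3]1([C:8]#[C:2]C#N)CCCC1>>C[S@@:1](=[O:9])[C:2](C#N)=[C:8]=[C:3]1CCCC1`. The step drawn here, read from left to right, is a [2,3]-sigmatropic rearrangement of a propargylic sulfenate to an allenyl sulfoxide. The sulfenate on the left has a methyl group on S1, and S1 is joined by a single bond to O9. O9 is joined to C3, a carbon of a saturated five-membered carbocycle, and C3 also carries the alkyne. That alkyne is made up of C8 and C2, with C8 bonded to C3 and C2 bearing a cyano group. In this molecule C2 and S1 share no bond: they stand at opposite ends of the chain that runs through O9, C3 and C8. The allenyl sulfoxide on the right has the new C2-S1 bond, and C3-O9 is gone. O9-S1 rises to a double bond, and S1 carries O9, the methyl group and C2, with a defined configuration at sulfur as drawn. C8-C3 rises to a double bond. C2-C8, a triple bond in the reactant, is a double bond in the product, which makes C8 the middle carbon of the allene. C2, at one end of the allene, bears sulfur and the cyano group; C3, at the other end, is a member of the five-membered ring. Both levels are run on one set of geometries, from B3LYP-D3(BJ)/def2-SVP; a reaction energy is the difference between the reactant and the product, each at its lowest located minimum; the comparison is of electronic energies in the gas phase. The reaction energy of this step is 0.4 kcal/mol at M06-2X/def2-TZVP, -2.1 kcal/mol at ωB97M-V/def2-TZVP; the shift is -2.5 kcal/mol; the two levels give the reaction energy opposite signs. Among the 138 steps counted for this class, shifts run from -3.4 kcal/mol to -1.9 kcal/mol in eight cases of ten, with a median of -2.6 kcal/mol; this step is not among those counted; it lies inside that span. On a further step of the class, the class's rule gives that step's reaction energy at ωB97M-V/def2-TZVP as the one at M06-2X/def2-TZVP less 2.6 kcal/mol; 0.8 kcal/mol is the margin (how far that span reaches from its median); the margin tells how well the one level can stand in for the other in this class, not how accurate either is. On this step: 0.4 kcal/mol less 2.6 kcal/mol gives -2.2 kcal/mol; the calculation at ωB97M-V/def2-TZVP has -2.1 kcal/mol, a gap of 0.1 kcal/mol, inside the margin; if the 2.6 kcal/mol is left out, the gap comes to 2.5 kcal/mol.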